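In `O=[N+]([O-])c1ccc(-c2ccc[c:2]([C:7](=O)[N:6]=[N+:5]=[N-:1])c2)cc1>>[N:1]#[N:5].O=[N+]([O-])c1ccc(-c2ccc[c:2]([N:6]=[C:7]=O)c2)cc1`, C2-N6 has to form, and C2-C7 and N6-N5 have to break. The starting material is an acyl azide. C7 is its carbonyl carbon: it is double-bonded to oxygen and joined on one side to C2, a carbon of a benzene ring, and on the other to N6. From N6 the azide chain runs on through N5, which carries the positive formal charge, to N1, which carries the negative one. Each of the two ring neighbours of C2 bears a hydrogen, so no group sits right next to it in the ring. In the position meta to C2 stands a second benzene ring, and that ring carries a nitro group para to the link between the two rings. N5 and N1 leave as dinitrogen, in which N5-N1 is a triple bond and neither atom has a formal charge. C7-N6 rises to a double bond. The other product is an aryl isocyanate: C2 now bears N6, and C7 bears N6 and its oxygen, with the nitrogen-carbon-oxygen chain as the new group on the ring.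

The numbers of 30 reactions of our own computing, each, as drawn, a Curtius rearrangement, stand together on a card (a summary in numbers, counted over reactions of one class) of this reaction's class; these reactions all start from an acyl azide whose carbonyl carbon bears an aryl group or a hetaryl group. Energies are electronic energies at ωB97M-V/def2-TZVP//B3LYP-D3(BJ)/def2-SVP in the gas phase; a barrier counts from the minimum at the reactant end of the path. The card's barriers: median 31.7 kcal/mol; eight in ten from 27.6 kcal/mol to 31.9 kcal/mol. For a member left out, the estimate by the others' median lies 1.1 kcal/mol from its calculated barrier on the mean; it comes within two kcal/mol for 73% of the members. This reaction's own estimate, made without it, is 31.7 kcal/mol. This reaction's own calculation finds a barrier of 31.7 kcal/mol. That lies inside the span of the card's middle eight tenths. The estimate came out exactly right, to the tenth; the card's mean error is 1.1 kcal/mol. At the saddle point, C2-N6 measures 2.11 Å to 2.13 Å in eight of ten of the card's reactions, 2.12 Å by the card's estimate and 2.12 Å in the calculation; C2-C7 measures 1.55 Å to 1.56 Å in eight of ten of the card's reactions, 1.56 Å by the card's estimate and 1.56 Å in the calculation; N6-N5 measures 1.76 Å to 1.78 Å in eight of ten of the card's reactions, 1.76 Å by the card's estimate and 1.78 Å in the calculation.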